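Which bonds change in the step `C[C:4]#[N+:9][CH-:1]/[CH:5]=[C:7](/c1ccccc1)[CH3:3]>>C/[CH:4]=[N:9]/[CH:1]=[CH:5]\[C:7](c1ccccc1)=[CH2:3]`?

H3-C4 forms and H3-C3 breaks: the hydrogen H3 passes from C3 to C4. The step drawn here, read from left to right, is a [1,6] shift of hydrogen from a methyl group, cis to the dipole on the far carbon of the vinyl group, to the nitrile carbon of a C-vinyl nitrile ylide, giving a 2-azatriene.

The left-hand molecule is the nitrile ylide. C4 is its nitrile carbon, and it carries a methyl group and a triple bond to N9, which bears the formal positive charge. N9 is joined to C1, a carbon with one hydrogen and the formal negative charge. C1 is bonded to C5, and C5 is double-bonded to C7. C7 carries a phenyl group and C3, the methyl carbon that holds H3. The right-hand molecule, the azatriene, has no formal charges. In it, C4 bears the methyl group, the former H3 and a double bond to N9. C5-C1 rises to a double bond, C7-C5 drops to a single bond and C3-C7 rises to a double bond, which leaves C3 as a methylene end on C7.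

A barrier is counted from the reactant at its lowest located minimum; all barriers rest on electronic energies from B3LYP-D3(BJ)/def2-SVP; nothing was optimised in a solvent model: the gas-phase geometries are kept, and the energy in such a model is computed on them as they are. This step has a barrier of 12.4 kcal/mol in the gas phase and one of 13.1 kcal/mol in a conductor-like polarizable continuum model of toluene; the shift with the change of medium is +0.7 kcal/mol. With 166 steps of this class counted, the shift of the barrier has +0.6 kcal/mol as its median and +0.4 kcal/mol to +0.8 kcal/mol as the span of eight in ten; this step belongs to those counted and lies within that span. As for a further step of this class, the class's rule gives that step's barrier in the conductor-like model of toluene as the one in the gas phase plus 0.6 kcal/mol, the margin being 0.2 kcal/mol, the span's greatest distance from the median; the margin is as wide as the shift scatters in the class and says nothing of a model's accuracy. With this step's own numbers the rule reads 12.4 kcal/mol plus 0.6 kcal/mol, or 13.0 kcal/mol; computed in the conductor-like model of toluene, the barrier is 13.1 kcal/mol, so that 0.1 kcal/mol lies between the two, inside the margin; without the 0.6 kcal/mol of the rule the gap is 0.7 kcal/mol.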